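`CC(C)(C)[N+:6]([B-:4](Cl)(Cl)[CH2:3][CH:2]=[CH2:9])=[CH2:5]>>CC(C)(C)[N:6]([B:4](Cl)Cl)[CH2:5][CH2:9][CH:2]=[CH2:3]`

`N#CC[N+:6]([B-:4](Cl)(Cl)[CH2:3][CH:2]=[CH2:9])=[CH2:5]>>N#CC[N:6]([B:4](Cl)Cl)[CH2:5][CH2:9][CH:2]=[CH2:3]`

Each of the two reactions drawn here, read from left to right, is a transfer of the allyl group from boron to the imine carbon within the adduct of an allylborane with an imine, over a ring of six, giving an aminoborane.

One group differs between the two reactions: the tert-butyl member carries a tert-butyl group on N6, and the cyanomethyl member carries a cyanomethyl group there, a methylene bearing a cyano group. The rest of the drawing is the same in both. Each starting molecule is an adduct. N6 is the imine nitrogen, double-bonded to the methylene carbon C5 and bearing a formal plus charge. It is also bonded to B4, which bears a formal minus charge. B4 holds two chlorines and the allyl group, attached through C3, and the allyl chain runs from C3 through C2 to the terminal carbon C9, with its double bond at C9-C2. The new bond C9-C5 forms, joining the allyl terminus to the imine carbon, and C3-B4 breaks. In the same step C9-C2 drops to a single bond, C2-C3 rises to a double bond, and N6-C5 drops to a single bond. The changed group sits on N6, next to C5, the carbon that receives the new bond. Each product is a neutral aminoborane: N6 carries its group, a boron with two chlorines, and a four-carbon chain running through C5, C9, C2 and C3.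

The barriers are given in electronic energy, in the gas phase; gaps of 1.0 kcal/mol or less are left uncalled; the two barriers have the same kind of zero: the reactant at its lowest located minimum; both levels use one set of geometries, optimised at B3LYP-D3(BJ)/def2-SVP.

For the tert-butyl member the barrier at B3LYP-D3(BJ)/def2-SVP is 16.1 kcal/mol, for the cyanomethyl member it is 12.5 kcal/mol: the two lie 3.6 kcal/mol apart, and the cyanomethyl member has the lower barrier.

The tert-butyl member's barrier stands at 18.0 kcal/mol and the cyanomethyl member's at 14.1 kcal/mol at B3LYP-D3(BJ)/def2-TZVP; the cyanomethyl member's is the lower by 3.9 kcal/mol.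

The tert-butyl member's barrier moves by +1.9 kcal/mol from B3LYP-D3(BJ)/def2-SVP to B3LYP-D3(BJ)/def2-TZVP, the cyanomethyl member's by +1.6 kcal/mol; with its sign, as the cyanomethyl member's barrier less the tert-butyl member's, the gap reads -3.6 kcal/mol and then -3.9 kcal/mol: a move of 0.3 kcal/mol.

For the 101 pairs counted in this class, which 97 reactions make up, barriers move by 1.5 kcal/mol in the median, gaps by 0.3 kcal/mol, each taken without its sign; in eight of ten pairs the gap moves by 0.5 kcal/mol at most; of the 71 pairs whose gap is called at B3LYP-D3(BJ)/def2-SVP, the order at B3LYP-D3(BJ)/def2-TZVP is the same in 66, the reverse in none and too close to call in 5; this pair is one of those counted.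

If a further pair of this class is in question, take the gap at B3LYP-D3(BJ)/def2-SVP as the estimate of the gap at B3LYP-D3(BJ)/def2-TZVP, usually to within 0.5 kcal/mol; against a gap's 0.3 kcal/mol, a barrier's own median move is 1.5 kcal/mol: twice as much or more; how true either level is lies outside these numbers.

With 0.3 kcal/mol, the move of this pair's gap lies within the allowance of 0.5 kcal/mol; and the order stands: the lower barrier is the cyanomethyl member's at B3LYP-D3(BJ)/def2-SVP and at B3LYP-D3(BJ)/def2-TZVP.

How often such an estimate holds was counted on some computed cases of the class; for further cases it may hold less often.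

Each member's transition state is a boat; the chair paths are not compared here.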